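The bonds to be made and broken are named by their atom labels in the reaction `C[C:3](C)=[CH:7]N.N[CH:2]=[O:5]>>C[C:3]1(C)[C@H:2](N)[O:5][C@@H:7]1N`. This step is classed by the bonds that change in it: a carbon-carbon bond forms, a carbon-oxygen bond forms, a carbon-carbon double bond becomes a single bond and a carbon-oxygen double bond becomes a single bond; the other members are steps that start from two molecules, taken from a public data set and computed anew, that share this pattern. Membership goes by the changing bonds and by which of them share an atom, not by what else the molecules bear; the largest member has 10 non-hydrogen atoms. C3-C2 and C7-O5 are the two bonds that form; C3-C7 drops to a single bond and C2-O5 drops to a single bond. The molecule `C[C:3](C)=[CH:7]N` is an enamine, with its double bond between C3 and C7. C3 carries two methyl groups and no hydrogen, and C7 carries one hydrogen and an amino group. The second molecule, `N[CH:2]=[O:5]`, is formamide, whose C2 carries one hydrogen and an amino group and is double-bonded to O5. At the saddle point the reacting atoms C3, C2, O5 and C7 form a ring of four atoms. The product `C[C:3]1(C)[C@H:2](N)[O:5][C@@H:7]1N` is an oxetane, its new ring made up of C3, C2, O5 and C7. C3 now bears two methyl groups and two ring carbons, and C2 and C7 each bear a hydrogen, an amino group, the ring oxygen and C3, as two stereocentres in the drawing. Measured from the separated molecules, the two barriers share one level, B3LYP-D3(BJ)/def2-SVP in the gas phase, which also gave geometries and harmonic frequencies; in this class two molecules meet at the saddle point. To the electronic barrier is added the change in zero-point energy, the energy that a molecule's vibrations keep even at absolute zero. This step's barrier: 40.9 kcal/mol in electronic energy, 42.6 kcal/mol with zero-point energy; the correction is +1.7 kcal/mol. Over 181 counted steps of the class: a median correction of +1.0 kcal/mol, +0.1 kcal/mol to +2.0 kcal/mol for four in five; this step's correction lies inside that range. An estimate for a further step of the class: its electronic barrier and 1.0 kcal/mol on top, give or take 1.0 kcal/mol; at least four counted steps in five bear that out. This step's own sum, 41.9 kcal/mol, misses the computed 42.6 kcal/mol by 0.7 kcal/mol: inside the margin.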